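Student: Which bonds change in this step, and what margin should I keep on its barrier when a further step of the same class comes along?

Tutor: Start from the drawing and the groups on its reacting atoms: `C/[N:1]=[N+:5](\C)[N-:3]C(=O)CC#N.FC(F)(F)[C:9]#[CH:6]>>C[N:1]1[N:5](C)[N:3](C(=O)CC#N)[C:9](C(F)(F)F)=[CH:6]1`. The step drawn here, read from left to right, is a 1,3-dipolar cycloaddition of an azimine to an alkyne.

One molecule is a chain of three nitrogens, N1, N5 and N3. N1 carries a methyl group and is drawn with a double bond to N5. N5, which stands between the other two, carries a further methyl group and the formal positive charge. N3 carries the formal negative charge and an acyl group, whose carbonyl carbon is bonded to a methylene carbon that bears a cyano group. The other molecule is a terminal alkyne with a triple bond between C9 and C6. C6 carries a hydrogen, and C9 carries a trifluoromethyl group.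

Two bonds form. N1-C6 joins the methyl-bearing end of the nitrogen chain to the alkyne carbon with the hydrogen, and N3-C9 joins the acylated end to the alkyne carbon with the trifluoromethyl group. N1-N5 drops to a single bond, and C6-C9 is drawn double in the product. In that product N1, N5, N3, C9 and C6 are joined in a ring, each nitrogen has three single bonds, and the drawing shows no formal charges.

Each barrier stands above the separated molecules; no structure was relaxed in a solvent model: each such model acts on the gas-phase geometries as they are; every barrier here is an electronic energy at B3LYP-D3(BJ)/def2-SVP. For this step a barrier of 6.2 kcal/mol in a conductor-like polarizable continuum model of acetonitrile stands beside one of 5.0 kcal/mol in the SMD (solvation model based on density) continuum model of acetonitrile, a shift of -1.2 kcal/mol with the change of model. In the class as counted, 418 steps, the median of the shifts is -1.0 kcal/mol, and -1.5 kcal/mol to -0.5 kcal/mol is the span of eight in ten; this step belongs to those counted and lies within that span. Where a further step of this class comes in, the estimate of the barrier in the SMD model of acetonitrile is the value in the conductor-like model of acetonitrile less 1.0 kcal/mol, in most cases within 0.5 kcal/mol, the span's greatest distance from the median; the margin is on the shift alone, not on how true either model is. Taking this step as the case, 6.2 kcal/mol less 1.0 kcal/mol is 5.2 kcal/mol, while the SMD model of acetonitrile gives 5.0 kcal/mol; the two lie 0.2 kcal/mol apart, inside the margin; the barrier in the conductor-like model of acetonitrile, left as it is, lies 1.2 kcal/mol from the value computed in the SMD model of acetonitrile.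

How often such an estimate holds was counted on some computed cases of the class; for further cases it may hold less often.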